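Good, let us take this slowly. What did the forecaster have on the board? It had the structures, the bonds that change, the level, the medium and the question, and it had no number of the calculation.

We write the step out in full: `COCc1cccc[n:7]1.COC(=O)[CH2:1][Cl:5]>>COCc1cccc[n+:7]1[CH2:1]C(=O)OC.[Cl-:5]`. The step drawn here, read from left to right, is a Menshutkin-type alkylation of an azine at nitrogen by an alkyl halide. Partner A is `COCc1cccc[n:7]1`, which bears N7, and partner B is `COC(=O)[CH2:1][Cl:5]`, which bears C1 and Cl5. Reading the drawing, we find N7 in a six-membered ring, with a methoxymethyl group on the ring carbon next to it. C1 is a methylene carbon that carries Cl5 and the ester group. N7-C1 forms and C1-Cl5 breaks. On the right of the arrow, N7 bears a formal positive charge and Cl5 stands alone as chloride.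

From this drawing the forecaster pictured N7 coming in on C1 from the side opposite Cl5. The forecaster reasoned that the ester group on C1 should make the attack easier. It expected the methoxymethyl group beside N7 to get in the way of the approach and to add somewhat to the barrier. It judged chloride a moderate leaving group, and it concluded that the barrier should not be low. From these three influences the forecaster inferred a figure for the barrier above the complex of the two partners. For the geometry it assumed that C1-Cl5 would be stretched as in a typical substitution at a primary carbon, and it assumed that N7-C1 would still be long. It reasoned that the ester group would favour a loose arrangement, so both distances should lean to the long side. The forecaster expected the transition state to be central.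

Now we turn to the calculation, and we begin at the saddle point itself. The optimised structure has a single imaginary frequency of 468i cm-1 and an angle N7-C1-Cl5 of 177° at the transition state. The path runs in one stage.

Take the breaking bond. The path opens with a C1-Cl5 distance of 1.82 Å at the reactant end of the path. The saddle point has a C1-Cl5 distance of 2.28 Å at the transition state. The forecast of 2.32 Å for C1-Cl5 was 0.04 Å too long, which counts as a hit.

Now the forming bond. Here the saddle point has an N7-C1 distance of 2.14 Å. The forecast of 2.12 Å for N7-C1 was 0.02 Å too short, which counts as a hit. The path ends with an N7-C1 distance of 1.47 Å at the product end of the path.

Lengths are one measure, and we would like a second one. How far have the two bonds come? Charges are IAO charges and bond orders are Wiberg bond orders in the IAO basis, at B3LYP-D3(BJ)/ma-def2-SVP (with p functions on hydrogen). The saddle point carries an N7-C1 bond order of 0.33 at the transition state and a C1-Cl5 bond order of 0.48. N7-C1 has covered 35% of the way to its product bond order, and C1-Cl5 has covered 51% of the way to its product bond order. The two forming and breaking bonds have made 43% of their change in bond order on average. The blind forecast that the transition state would be central holds: the saddle point is central.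

Next we follow the charge, atom by atom, along the line of the three reacting centres. Cl5 starts from a charge of -0.13 e on Cl5 at the reactant end of the path and stands at the saddle point with a charge of -0.57 e on Cl5 at the transition state. N7 starts from a charge of -0.34 e on N7 at the reactant end of the path and reaches a charge of -0.18 e on N7 at the transition state. C1 starts from a charge of -0.25 e on C1 at the reactant end of the path and reaches a charge of -0.13 e on C1 at the transition state. Between the two molecules, partner A has given up 0.31 e of charge at the transition state, and partner B has taken up 0.31 e of charge at the transition state. We can also ask how the orbitals of the two partners line up. The gap from the HOMO of partner B to the LUMO of partner A at B3LYP-D3(BJ)/ma-def2-SVP (with p functions on hydrogen), 7.0 eV, is larger than the gap from the HOMO of partner A to the LUMO of partner B at B3LYP-D3(BJ)/ma-def2-SVP (with p functions on hydrogen), 6.7 eV.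

That leaves the energies, and the convention comes ahead of them: unless something else is named, an energy here is an electronic energy at ωB97M-V/def2-TZVP on geometries from B3LYP-D3(BJ)/ma-def2-SVP (with p functions on hydrogen) in a conductor-like polarizable continuum model of acetonitrile, and a barrier is counted from the complex of the two partners; the geometries were optimised in that medium too. We split the climb to the saddle point into the cost of distorting each partner and the interaction between them. The 0.7 kcal/mol of electronic energy to distort partner A, the 23.9 kcal/mol of electronic energy to distort partner B and the electronic interaction energy of -15.4 kcal/mol between them add up to the barrier of 9.2 kcal/mol in electronic energy above the separated molecules at B3LYP-D3(BJ)/ma-def2-SVP (with p functions on hydrogen) in a conductor-like polarizable continuum model of acetonitrile.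

Two numbers remain on the board. For the whole step we have a reaction energy in electronic energy between the minima at the two ends of the path at ωB97M-V/def2-TZVP//B3LYP-D3(BJ)/ma-def2-SVP (with p functions on hydrogen) in a conductor-like polarizable continuum model of acetonitrile that comes to -12.3 kcal/mol. For the height of the saddle point, the calculation arrives at a barrier of 21.5 kcal/mol in electronic energy above the complex of the two partners at ωB97M-V/def2-TZVP//B3LYP-D3(BJ)/ma-def2-SVP (with p functions on hydrogen) in a conductor-like polarizable continuum model of acetonitrile. The blind forecast of 16.0 kcal/mol for the barrier in electronic energy above the complex of the two partners at ωB97M-V/def2-TZVP//B3LYP-D3(BJ)/ma-def2-SVP (with p functions on hydrogen) in a conductor-like polarizable continuum model of acetonitrile was 5.5 kcal/mol too low.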